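First thought on seeing the two structures: the forecaster reasoned that this should be a backside displacement at a saturated carbon. The drawn molecules are `CC(C)(C)[O-:8]` and `C#C[CH2:5][Br:9]`, and they end as `C#C[CH2:5][O:8]C(C)(C)C` plus `[Br-:9]`. Reading the labels: O8 is the anionic oxygen on the tert-butyl group, C5 is the methylene carbon next to the triple bond, Br9 sits on C5. Two bonds change. O8-C5 forms. C5-Br9 breaks. For the naming used below, partner A is `CC(C)(C)[O-:8]`, which bears O8, and partner B is `C#C[CH2:5][Br:9]`, which bears C5 and Br9.

How the forecaster got to a barrier, for my own later reference. It reasoned that a primary carbon next to an alkyne should be easy to displace at, since the alkyne could overlap with the orbital developing on that carbon. The forecaster thought of bromide as a good leaving group on a weak bond. Against that, the forecaster argued that the three methyl groups around the oxygen would make the approach harder. It also reasoned that a polar medium without acidic protons would leave the alkoxide reactive. Weighing these, the forecaster expected a barrier of middling height.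

On geometry, the forecaster expected the breaking bond to be stretched and the forming bond to be still long against its length in the ether. The forecaster reasoned that swapping bromide for an alkoxide should release much energy, so the saddle point should come before the midpoint. Its guess for the position was early.

Now the calculation, geometry before energies. On the question of how many stages there are, the path runs in one stage. Start with the forming bond. The optimised saddle point has O8-C5 at 2.44 Å at the transition state, and the same bond ends as O8-C5 at 1.42 Å at the product end of the path. The blind forecast of 2.05 Å for O8-C5 at the transition state came out 0.39 Å too short. Next the bond to the leaving group. It begins as C5-Br9 at 2.01 Å at the reactant end of the path, and the saddle point shows C5-Br9 at 2.25 Å at the transition state. On that length, the forecast of 2.45 Å for C5-Br9 came out 0.20 Å too long.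

Lengths alone do not say how much bonding there is, so bond orders next. A note on definitions: by bond order is meant the Wiberg bond order in the IAO basis, by charge the IAO charge, at B3LYP-D3(BJ)/ma-def2-SVP (with p functions on hydrogen). The saddle point has O8-C5 with a bond order of 0.19 at the transition state and C5-Br9 with a bond order of 0.65. Turned into progress, O8-C5 has covered 13% of the way to its product bond order, and C5-Br9 has covered 30% of the way to its product bond order. For the pair, on average the two forming and breaking bonds stand at 22% of their change in bond order. Regarding where the saddle point lies along the path, the blind forecast that the transition state would be early holds: the saddle point is early.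

Charges, each atom at both places. The oxygen carries a charge of -0.93 e on O8 at the reactant end of the path and then a charge of -0.86 e on O8 at the transition state. The bromine carries a charge of -0.14 e on Br9 at the reactant end of the path and then a charge of -0.41 e on Br9 at the transition state.

Energies. The convention for these notes: the level is ωB97M-V/def2-TZVP//B3LYP-D3(BJ)/ma-def2-SVP (with p functions on hydrogen) in a conductor-like polarizable continuum model of acetonitrile and the energies are given in electronic energy, unless something else is named; a barrier is counted from the separated molecules; the geometries were optimised in that medium too. What does it cost to bring each molecule into its saddle-point shape? In the computed split, the electronic distortion energy of partner B at B3LYP-D3(BJ)/ma-def2-SVP (with p functions on hydrogen) in a conductor-like polarizable continuum model of acetonitrile, 6.1 kcal/mol, is larger than that of partner A, 0.1 kcal/mol. The bookkeeping closes as follows: the 0.1 kcal/mol of electronic energy to distort partner A, the 6.1 kcal/mol of electronic energy to distort partner B and the electronic interaction energy of -5.1 kcal/mol between them add up to the barrier of 1.1 kcal/mol in electronic energy above the separated molecules at B3LYP-D3(BJ)/ma-def2-SVP (with p functions on hydrogen) in a conductor-like polarizable continuum model of acetonitrile. How much of the barrier belongs to the medium? According to the continuum comparison, going from the gas phase to a conductor-like polarizable continuum model of acetonitrile at B3LYP-D3(BJ)/ma-def2-SVP (with p functions on hydrogen), both on the geometries optimised in a conductor-like polarizable continuum model of acetonitrile, in electronic energy, raises the barrier, counted from the separated molecules, by 18.6 kcal/mol. The overall energy change of the step is a reaction energy in electronic energy between the separate, relaxed molecules of the two sides at ωB97M-V/def2-TZVP//B3LYP-D3(BJ)/ma-def2-SVP (with p functions on hydrogen) in a conductor-like polarizable continuum model of acetonitrile that comes to -55.0 kcal/mol.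

Last, the height of the saddle point itself, which is what the energy forecast was about. Across the functionals tried, on the geometries optimised at B3LYP-D3(BJ)/ma-def2-SVP (with p functions on hydrogen), the saddle point's and those of the minima on both sides, the barrier in electronic energy above the separated molecules in a conductor-like polarizable continuum model of acetonitrile comes to 1.1 kcal/mol at B3LYP-D3(BJ)/ma-def2-SVP (with p functions on hydrogen), 3.6 kcal/mol at M06-2X/def2-TZVP, 1.0 kcal/mol at PBE0-D3(BJ)/def2-TZVP, 3.8 kcal/mol at ωB97X-D/def2-TZVP and 3.4 kcal/mol at ωB97M-V/def2-TZVP. For the barrier, the blind forecast of 15.0 kcal/mol for the barrier in electronic energy above the separated molecules at ωB97M-V/def2-TZVP//B3LYP-D3(BJ)/ma-def2-SVP (with p functions on hydrogen) in a conductor-like polarizable continuum model of acetonitrile came out 11.6 kcal/mol too high.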